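The question is what barrier two kinds of calculation give for this step, how it stands among the steps of its class, and what may be allowed for a next step of that class. In `[H]/N=[C:4](CC(C)C)\[C:2](C)=[N:5]\[H]>>[H]/N=[C:4](CC(C)C)\[NH+:5]=[C-:2]\C`, the reacting carbon C4 carries an isobutyl group and a double bond to an unlabelled nitrogen with one hydrogen on it, while the reacting carbon C2 carries a methyl group and a double bond to N5, which also bears one hydrogen. A carbon-nitrogen bond forms and a carbon-carbon bond breaks: this pattern the step shares with the other members of its class, steps that start from one molecule, all from two public data sets, all recomputed alike. Membership goes by the changing bonds and by which of them share an atom, not by what else the molecule bears; the largest member has 10 non-hydrogen atoms. The reactant is a neutral diimine: its two carbon-nitrogen double bonds stand on neighbouring carbons, and C4-C2 is the single bond between them. C4 and N5 are both bound to C2, and the reactant has no bond between them. C4-C2 breaks and C4-N5 forms in the same step: C4, with its isobutyl group and its imine nitrogen, passes from C2 to N5. At the saddle point C2, C4 and N5 form a ring of three atoms. New in the product is the link from C4 to N5: N5 now bears C4, C2 and its hydrogen and has a formal positive charge, and C2, left with N5 and the methyl group, has a formal negative charge. The geometries come from B3LYP-D3(BJ)/def2-SVP; the barriers, electronic energies in the gas phase, count from the minimum at the reactant end of the path. At M06-2X/def2-TZVP this step's barrier is 67.1 kcal/mol, at ωB97M-V/def2-TZVP 67.9 kcal/mol: a move by +0.8 kcal/mol. Eight of ten of the 297 steps of its class computed alike show a move between -1.4 kcal/mol and +2.3 kcal/mol, with a median of -0.6 kcal/mol: this step lies inside that span. A median move of -0.6 kcal/mol is less than the scatter around it: the allowance counts for more than the median; for a next step of this class computed alike, add the class's median to its barrier at M06-2X/def2-TZVP and allow 2.9 kcal/mol either way for the barrier at ωB97M-V/def2-TZVP: it held in eight of ten or more of these steps. With nothing added this step's barriers at M06-2X/def2-TZVP and at ωB97M-V/def2-TZVP lie 0.8 kcal/mol apart; the class's median added gives a sum of 66.5 kcal/mol, 1.4 kcal/mol away: within the allowance; here the barrier at M06-2X/def2-TZVP taken as it is lies nearer than the sum. This step is one of the 297 steps counted.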